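Let us start with what is drawn. On one side we have `[CH:3]#[N+:1][NH-:5]`, three heavy atoms in a row: C3 bears a hydrogen, N1 in the middle carries the formal positive charge, and N5 at the other end has one hydrogen and the formal negative charge. On the other side stands `[CH2:2]=[C:6](C)[N+](=O)[O-]`. Its C2 is a plain methylene end, while C6 holds both a methyl group and the nitro group. In the product `C[C@]1([N+](=O)[O-])CC=NN1` these atoms sit in a five-membered ring.

Two new bonds are needed. C3-C2 forms, and N5-C6 forms, so the nitrogen end meets the carbon that carries the methyl and nitro groups. At the saddle point the reacting atoms form a ring of five atoms.

Now the question for today. How high is the barrier, and which number do we mean when we say that? Does the value depend on the kind of energy? Does it depend on where we start counting?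

We fix a convention before any value goes on the board: barriers are counted from the separated molecules; unless something else is named they are given in electronic energy, in the gas phase, at ωB97M-V/def2-TZVP//B3LYP-D3(BJ)/def2-SVP. On those terms the calculation gives a 3.0 kcal/mol barrier in electronic energy above the separated molecules at ωB97M-V/def2-TZVP//B3LYP-D3(BJ)/def2-SVP in the gas phase.

We now walk through the kinds of energy, one at a time. With the vibrational ground level included we get a 4.4 kcal/mol barrier in electronic energy with zero-point energy above the separated molecules at ωB97M-V/def2-TZVP//B3LYP-D3(BJ)/def2-SVP in the gas phase. Next comes a 3.8 kcal/mol barrier in enthalpy above the separated molecules at ωB97M-V/def2-TZVP//B3LYP-D3(BJ)/def2-SVP in the gas phase. The step to free energy is where we look at the shift itself: going from electronic energy to free energy (harmonic, 1 atm) at B3LYP-D3(BJ)/def2-SVP in the gas phase raises the barrier, counted from the separated molecules, by 13.2 kcal/mol. The saddle point then stands at a 16.2 kcal/mol barrier in free energy (harmonic, 1 atm) above the separated molecules at ωB97M-V/def2-TZVP//B3LYP-D3(BJ)/def2-SVP in the gas phase.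

What about the softest vibrations? In the treatment after Grimme each vibration's entropy is placed between that of a harmonic oscillator and that of a free rotor, closer to the rotor the softer the vibration is, while zero-point energy and enthalpy stay harmonic. Applied to our saddle point, it yields a 16.2 kcal/mol barrier in free energy (low modes after Grimme, 1 atm) above the separated molecules at ωB97M-V/def2-TZVP//B3LYP-D3(BJ)/def2-SVP in the gas phase. Changing the standard state as well, we write down a 14.4 kcal/mol barrier in free energy (low modes after Grimme, 1 M) above the separated molecules at ωB97M-V/def2-TZVP//B3LYP-D3(BJ)/def2-SVP in the gas phase.

Now the second question, the starting point. From where else may we count? Back in the bare energy, the computed climb is an 8.5 kcal/mol barrier in electronic energy above the complex of the two partners at ωB97M-V/def2-TZVP//B3LYP-D3(BJ)/def2-SVP in the gas phase. In free energy from that same complex we find a 10.1 kcal/mol barrier in free energy (low modes after Grimme, 1 M) above the complex of the two partners at ωB97M-V/def2-TZVP//B3LYP-D3(BJ)/def2-SVP in the gas phase. How far apart do the two zeros lie at the level of the geometry? There, counted from the complex of the two partners the barrier in electronic energy at B3LYP-D3(BJ)/def2-SVP in the gas phase is 7.4 kcal/mol higher than counted from the separated molecules. One caution: in a basis of this size each partner borrows the other's basis functions once the two are close, which lowers the complex and the transition state by a few kcal/mol against the separated molecules (basis-set superposition).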